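I begin with the bonds in this step: `CC(C)C[C:5]1=[C:3](C)[CH2:8][S@@:9](=O)[O:6][CH2:1]1>>CC(C)C[C:5]([C:3](C)=[CH2:8])=[CH2:1].O=[S:9]=[O:6]`. C8-S9 breaks. C1-O6 breaks. I read the ring as drawn: C1, C5, C3, C8, S9 and O6. C3 and C5 share its double bond, C3 carries a methyl group, and C5 carries the branched side chain. No bond forms between atoms that were apart. What gets made lies between atoms already joined. C8-C3 rises to a double bond. C5-C1 rises to a double bond. O6-S9 rises to a double bond. C3-C5 drops to a single bond. The step drawn here, read from left to right, is a retro-hetero-Diels-Alder loss of sulfur dioxide from a sultine to a diene.

I fix the structures now. The saddle point and the minima on both sides were optimised at B3LYP-D3(BJ)/def2-SVP. At the saddle point the reacting atoms form a ring of six atoms, and the shape is exo. Every other level is a single point on those structures. I have three questions. Which way does each other level shift the barrier? By how much? How high is the barrier at each level?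

Unless something else is named, an energy here is an electronic energy at B3LYP-D3(BJ)/def2-SVP in the gas phase and a barrier is counted from the reactant at its lowest located minimum.

I take the shifts one at a time, and the basis set comes up in the opening case. On these structures, set against B3LYP-D3(BJ)/def2-SVP, B3LYP-D3(BJ)/def2-TZVP//B3LYP-D3(BJ)/def2-SVP lowers the barrier, counted from the reactant at its lowest located minimum, by 4.9 kcal/mol; both barriers are in electronic energy in the gas phase. Now I keep the basis set of the geometry and change the functional. As computed, set against B3LYP-D3(BJ)/def2-SVP, ωB97X-D/def2-SVP//B3LYP-D3(BJ)/def2-SVP raises the barrier, counted from the reactant at its lowest located minimum, by 8.6 kcal/mol; both barriers are in electronic energy in the gas phase. Now I change both functional and basis set. In the calculation, set against B3LYP-D3(BJ)/def2-SVP, M06-2X/6-31G(d)//B3LYP-D3(BJ)/def2-SVP raises the barrier, counted from the reactant at its lowest located minimum, by 9.8 kcal/mol; both barriers are in electronic energy in the gas phase.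

With the shifts settled, I turn to the barriers, in the same order of levels. I start from a barrier of 22.7 kcal/mol at B3LYP-D3(BJ)/def2-SVP in the gas phase, in electronic energy, above the reactant at its lowest located minimum. Next comes a barrier of 17.8 kcal/mol at B3LYP-D3(BJ)/def2-TZVP//B3LYP-D3(BJ)/def2-SVP in the gas phase, in electronic energy, above the reactant at its lowest located minimum. Then I have a barrier of 31.3 kcal/mol at ωB97X-D/def2-SVP//B3LYP-D3(BJ)/def2-SVP in the gas phase, in electronic energy, above the reactant at its lowest located minimum. The calculation also gives a barrier of 32.5 kcal/mol at M06-2X/6-31G(d)//B3LYP-D3(BJ)/def2-SVP in the gas phase, in electronic energy, above the reactant at its lowest located minimum.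

One question remains: what separates the two sides of the step once the molecules are apart? I go through the same levels again. I start from an 18.2 kcal/mol reaction energy at B3LYP-D3(BJ)/def2-SVP in the gas phase, in electronic energy, between the separate, relaxed molecules of the two sides. Next comes a 6.6 kcal/mol reaction energy at B3LYP-D3(BJ)/def2-TZVP//B3LYP-D3(BJ)/def2-SVP in the gas phase, in electronic energy, between the separate, relaxed molecules of the two sides. Then I have a 20.0 kcal/mol reaction energy at ωB97X-D/def2-SVP//B3LYP-D3(BJ)/def2-SVP in the gas phase, in electronic energy, between the separate, relaxed molecules of the two sides. I close with a 22.1 kcal/mol reaction energy at M06-2X/6-31G(d)//B3LYP-D3(BJ)/def2-SVP in the gas phase, in electronic energy, between the separate, relaxed molecules of the two sides.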